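`CC(C)(C)[N:5]=[N+:1]=[N-:7].C[C:8]#[C:3]Br>>CC(C)(C)[n:5]1[n:1][n:7][c:8](C)[c:3]1Br`

`CC(C)[N:5]=[N+:1]=[N-:7].C[C:8]#[C:3]Br>>CC(C)[n:5]1[n:1][n:7][c:8](C)[c:3]1Br`

Read from left to right, both reactions drawn here are of one class: each is a 1,3-dipolar cycloaddition of an azide to an alkyne.

Single change between the two drawings: the group on N5, a tert-butyl group in the tert-butyl member and an isopropyl group in the isopropyl member. Its attachment point is a carbon with three methyl groups in the tert-butyl member; in the isopropyl member that carbon has two methyl groups and one hydrogen. Everything else in the drawings is identical. Each azide is a chain of three nitrogens, N5, N1, N7, drawn with a positive formal charge on N1 and a negative one on N7. The partner, the same in both, is an alkyne: the triple bond C3-C8 has bromine on C3 and a methyl group on C8. Two bonds form, N5-C3 and N7-C8, and no bond breaks. N5-N1, N1-N7 and C3-C8 all stay as bonds of the new ring, five atoms in all: N5, N1, N7, C8, C3. Worth remembering: the changed group stands directly on an atom that gains a bond. The products are triazoles that keep every substituent where it stood: bromine on C3, methyl on C8, with N1 and N7 bearing none.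

The two barriers have the same kind of zero: the separated molecules; the kind of energy and the level stay the same throughout: electronic energy, at B3LYP-D3(BJ)/def2-SVP; gaps of 1.0 kcal/mol or less are left uncalled; the geometries come from the gas phase for both media.

In the gas phase the calculation gives 16.3 kcal/mol for the tert-butyl member and 14.4 kcal/mol for the isopropyl member: the two lie 1.9 kcal/mol apart, and the isopropyl member has the lower barrier.

The barriers in a conductor-like polarizable continuum model of acetonitrile are 18.4 kcal/mol for the tert-butyl member and 16.4 kcal/mol for the isopropyl member; the isopropyl member's is the lower by 2.0 kcal/mol.

Set against the gas phase, the conductor-like model of acetonitrile moves the tert-butyl member's barrier by +2.1 kcal/mol and the isopropyl member's by +2.0 kcal/mol; with its sign, as the isopropyl member's barrier less the tert-butyl member's, the gap reads -1.9 kcal/mol and then -2.0 kcal/mol: a move of 0.1 kcal/mol.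

Over 420 counted pairs, made of 327 reactions of this class, a single barrier moves by a median of 2.0 kcal/mol, the gap of a pair by a median of 0.3 kcal/mol, signs left aside; eight of ten gaps stay within 0.8 kcal/mol; the order that is called in the gas phase, in 226 pairs, stands in the conductor-like model of acetonitrile in 185, is turned round in none and is too close to call in 41; this pair is one of those counted.

When a further pair of the class is taken up, the gap in the gas phase stands for the gap in the conductor-like model of acetonitrile, give or take 0.8 kcal/mol in eight cases of ten; a single barrier is another matter: its median move, 2.0 kcal/mol, is at least twice the gap's, 0.3 kcal/mol; the 0.8 kcal/mol comes from the spread of the gaps' moves and says nothing of the error of the continuum model.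

With 0.1 kcal/mol, the move of this pair's gap lies within the allowance of 0.8 kcal/mol; the pair's order holds: the isopropyl member has the lower barrier in the gas phase and in the conductor-like model of acetonitrile.

How often such an estimate holds was counted on some computed cases of the class; for further cases it may hold less often.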